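In `COC(=O)[CH:5]=[N+:9]=[N-:6].C[C:8]#[C:2]Br>>COC(=O)[C@H:5]1[N:9]=[N:6][C:8](C)=[C:2]1Br`, the bonds to be made are C5-C2 and N6-C8, and the bonds to be reduced in order are C5-N9 and C2-C8. The step drawn here, read from left to right, is a 1,3-dipolar cycloaddition of a diazo compound to an alkyne. The diazo compound `COC(=O)[CH:5]=[N+:9]=[N-:6]` is methyl diazoacetate. Its carbon C5 carries one hydrogen and the methyl ester group and is joined by a double bond to N9, which carries a positive formal charge. N9 is joined in turn by a double bond to the terminal atom N6, which carries a negative formal charge. The alkyne `C[C:8]#[C:2]Br` has a triple bond between C8 and C2, with a methyl group on C8 and a bromine atom on C2. The pairing as drawn joins the ends of the two units: C5 of the diazo chain bonds to the bromine-bearing C2, and the terminal N6 bonds to the methyl-bearing C8. Meanwhile C5-N9 drops to a single bond and C2-C8 drops to a double bond. No bond breaks outright, and the ester group, the methyl group and the bromine atom stay on the carbons that carried them. The product `COC(=O)[C@H:5]1[N:9]=[N:6][C:8](C)=[C:2]1Br` has lost both formal charges and holds a new five-membered ring made up of C5, N9, N6, C8 and C2. In this ring C5 is a stereocentre bearing hydrogen and the ester group, C2 bears bromine, and C8 bears the methyl group. The geometries come from B3LYP-D3(BJ)/def2-SVP; the barriers, electronic energies in the gas phase, count from the separated molecules. The barrier of this step: 23.2 kcal/mol at M06-2X/def2-TZVP; 20.9 kcal/mol at ωB97M-V/def2-TZVP; the move, -2.3 kcal/mol. Over 226 steps of the class, computed alike, that change has a median of -1.9 kcal/mol; its middle eight tenths run from -2.4 kcal/mol to -1.4 kcal/mol: this step lies inside that span. For a next step of this class computed alike: add the class's median to the barrier at M06-2X/def2-TZVP and allow for 0.5 kcal/mol: so near the sum came to the barrier at ωB97M-V/def2-TZVP in eight of ten or more of these steps. For this step too the sum came within the allowance: 21.3 kcal/mol, 0.4 kcal/mol from its barrier at ωB97M-V/def2-TZVP.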